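`[CH3:5][OH:9].COC(C[C:4](C)=[O:6])OC>>[CH2:5]=[O:9].COC(C[C@@H:4](C)[OH:6])OC`

`[CH3:5][OH:9].CC(C)OC[C:4](C)=[O:6]>>[CH2:5]=[O:9].CC(C)OC[C@H:4](C)[OH:6]`

The pair shown is made of two reactions of a single class: from left to right as drawn, an uncatalysed transfer of two hydrogens from an alcohol to a carbonyl group each time.

Both the dimethoxymethyl member and the isopropoxy member have methanol on the left-hand side, with carbon C5 and oxygen O9, and formaldehyde on the right-hand side. The other molecule on the left-hand side is in each member a ketone with carbonyl carbon C4 and carbonyl oxygen O6; C4 bears a methyl group and a methylene carbon. On the right-hand side this molecule is a secondary alcohol. The right-hand side has two bonds that the left-hand side lacks: H5-C4 and H9-O6 are new bonds. Two bonds of the left-hand side are gone: H5-C5 breaks and O9-H9 breaks. C5-O9 rises to a double bond, and C4-O6 drops to a single bond. The members differ in one group, the substituent on the methylene carbon. In the dimethoxymethyl member this carbon bears the dimethoxymethyl group, a carbon with two methoxy groups; in the isopropoxy member it bears the isopropoxy group, attached through its oxygen. Each group stands on the atom next to C4, on the left-hand side beside the carbonyl carbon and on the right-hand side beside the carbon that bears the hydroxyl group.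

The structures of reactants and products were optimised once, at B3LYP-D3(BJ)/def2-SVP, and both levels use them; which member has the lower, that is the more negative, reaction energy is said only for differences above 1.0 kcal/mol; for both members the reaction energy is taken between the separate, relaxed molecules of the two sides, right-hand side less left-hand side; the four reaction energies are electronic energies, computed for the gas phase. At B3LYP/def2-SVP, 6.8 kcal/mol is computed as the reaction energy of the dimethoxymethyl member, 5.6 kcal/mol as that of the isopropoxy member; the two differ by 1.2 kcal/mol, with the isopropoxy member the lower. At B3LYP-D3(BJ)/def2-SVP the dimethoxymethyl member shows a reaction energy of 6.1 kcal/mol, the isopropoxy member one of 4.9 kcal/mol: a difference of 1.2 kcal/mol, and the isopropoxy member lies lower. The difference, the isopropoxy member's reaction energy less the dimethoxymethyl member's, is itself a reaction energy: that of a formal exchange, the isopropoxy member's reaction run forwards and the dimethoxymethyl member's run backwards. From B3LYP/def2-SVP to B3LYP-D3(BJ)/def2-SVP, -0.7 kcal/mol is the shift of the dimethoxymethyl member's reaction energy and -0.7 kcal/mol that of the isopropoxy member's: the difference stays at -1.2 kcal/mol, the same to the tenth. For 249 pairs from 225 reactions of the class, the median shift of a reaction energy is 0.6 kcal/mol in size, the median change of a difference 0.2 kcal/mol; eight in ten differences change by 0.4 kcal/mol or less; a lower member can be named at B3LYP/def2-SVP in 162 pairs: at B3LYP-D3(BJ)/def2-SVP the same member is lower in 152, the other in none, and the call is too close in 10; that count includes this pair. In the case of one more pair from this class, estimate the difference at B3LYP-D3(BJ)/def2-SVP by the one at B3LYP/def2-SVP; eight times out of ten the two lie within 0.4 kcal/mol; of the 162 ranked pairs the ranking survives in 152; for a single reaction energy the median shift is 0.6 kcal/mol, two times the difference's 0.2 kcal/mol or more; the counts compare one setting with the other and give no verdict on either level. The rule holds exactly here: the difference is the same to the tenth at both settings; the ranking is the same both times: the isopropoxy member lies lower at B3LYP/def2-SVP and at B3LYP-D3(BJ)/def2-SVP.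

How often such an estimate holds was counted on some computed cases of the class; for further cases it may hold less often.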